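`CC(C)(c1ccco1)[C:6]#[CH:3].C[S:1][OH:7]`

C3-H7 and C6-S1 have to be made and O7-H7 has to be broken in `CC(C)(c1ccco1)[C:6]#[CH:3].C[S:1][OH:7]>>CC(C)(c1ccco1)[C:6](=[CH2:3])[S@@:1](C)=[O:7]`. The step drawn here, read from left to right, is a syn addition of a sulfenic acid to an alkyne over five centres, giving the vinyl sulfoxide. The alkyne `[CH:3]#[C:6]C(C)(C)c1ccco1` ends in C3, which carries one hydrogen; its other alkyne carbon, C6, is joined to a carbon bearing two methyl groups and a furan ring, a five-membered ring with one oxygen, linked through the carbon next to that oxygen. The sulfenic acid `C[S:1][OH:7]` has a methyl group on S1, and S1 is joined to O7, which carries H7. H7 passes from O7 to C3, and C3 ends up with two hydrogens. S1 takes its new bond at C6, the inner alkyne carbon. C3-C6, triple in the alkyne, is drawn double in the product `[CH2:3]=[C:6]([S@@:1](C)=[O:7])C(C)(C)c1ccco1`. In that product S1 carries its methyl group, O7 and C6, and it is drawn as a stereocentre; the link between sulfur and oxygen, single in the acid, is drawn double there. No structure was relaxed in a solvent model: each such model acts on the gas-phase geometries as they are; barriers are told in electronic energy, at B3LYP-D3(BJ)/def2-SVP; every barrier is taken from the separated molecules. The barrier of this step is 3.0 kcal/mol in the gas phase, 6.1 kcal/mol in a conductor-like polarizable continuum model of acetonitrile; that makes a shift of +3.1 kcal/mol. In the class as counted, 338 steps, the shifts centre on a median of +3.0 kcal/mol, with eight of ten inside +2.3 kcal/mol to +3.7 kcal/mol; this step is one of the counted; it lies within that span. For a further step that belongs to this class, add 3.0 kcal/mol to the value in the gas phase, and the result estimates that step's barrier in the conductor-like model of acetonitrile; the margin on that is 0.7 kcal/mol, the span's greatest distance from the median; what the margin covers is the shift's spread among the counted steps, not a model's error. Taking this step as the case, 3.0 kcal/mol plus 3.0 kcal/mol is 6.0 kcal/mol; in the conductor-like model of acetonitrile the calculation finds 6.1 kcal/mol; the gap, 0.1 kcal/mol, lies inside the margin; with nothing added the gap would be 3.1 kcal/mol.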